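`C[C:1](C)=[N+:4]=[N-:9].C/[CH:2]=[CH:7]/C>>C[C:1]1(C)[N:4]=[N:9][C@H:7](C)[C@H:2]1C`

`C[C:1](C)=[N+:4]=[N-:9].C/[CH:7]=[CH:2]/CO>>C[C:1]1(C)[N:4]=[N:9][C@@H:7](C)[C@@H:2]1CO`

The pair shown is made of two reactions of a single class: each time, from left to right as drawn, a 1,3-dipolar cycloaddition of a diazo compound to an alkene.

The single change: the methyl member has a methyl group on C2, and the hydroxymethyl member has a hydroxymethyl group there. Left-hand side, for both members: two separate molecules. One is the diazo compound, with two methyl groups on C1, C1 double-bonded to N4, N4 double-bonded to N9, a plus charge on N4 and a minus charge on N9. The other is the alkene, with its double bond between C2 and C7 and a methyl group on C7. Right-hand side: one molecule, built around a ring of five atoms that runs C1, N4, N9, C7, C2 and back to C1, with no formal charges. New bonds: C1-C2 and N9-C7. No bond is gone outright: C1-N4 drops to a single bond, and C2-C7 drops to a single bond. The changed group sits directly on C2 on both sides, which puts it on an atom whose bonds change: an alkene carbon on the left, a ring carbon bonded to C1 and C7 on the right. In the hydroxymethyl member, the group's carbon is attached to C2 and its oxygen stands one atom further off, outside the ring.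

A difference of 1.0 kcal/mol or less is too close to call; above that, the lower reaction energy is the more negative or less positive one; at neither level is a structure relaxed again: reactants and products stand as optimised at B3LYP-D3(BJ)/def2-SVP; either member's reaction energy is a difference between the separate, relaxed molecules of the two sides: right-hand side less left-hand side; neither the kind of energy nor the medium changes: each number is an electronic reaction energy in the gas phase.

Taken at B3LYP/def2-SVP, the reaction energy is -26.6 kcal/mol in the methyl member's case and -27.4 kcal/mol in the hydroxymethyl member's, 0.8 kcal/mol from each other: no lower member is named.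

At B3LYP-D3(BJ)/def2-SVP the methyl member shows a reaction energy of -35.2 kcal/mol, the hydroxymethyl member one of -36.5 kcal/mol: the hydroxymethyl member is lower in reaction energy by 1.3 kcal/mol.

Run the hydroxymethyl member's reaction forwards and the methyl member's backwards, on paper: the energy of that exchange is the hydroxymethyl member's reaction energy less the methyl member's.

Between B3LYP/def2-SVP and B3LYP-D3(BJ)/def2-SVP the shifts in reaction energy are -8.6 kcal/mol for the methyl member, -9.1 kcal/mol for the hydroxymethyl member; the difference reads -0.8 kcal/mol at B3LYP/def2-SVP and -1.3 kcal/mol at B3LYP-D3(BJ)/def2-SVP and so changes by 0.5 kcal/mol.

The count for this class covers 132 pairs built from 150 reactions: the median shift of a reaction energy is 6.6 kcal/mol in size, the median change of a difference 0.5 kcal/mol; eight in ten differences change by 1.1 kcal/mol or less; for the 91 pairs that can be ranked at B3LYP/def2-SVP, the ranking at B3LYP-D3(BJ)/def2-SVP is the same in 80, reversed in none and too close to call in 11; the pairs counted for the class include this pair.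

If a pair is a new one of this class, carry the difference at B3LYP/def2-SVP over unchanged; eight times out of ten the difference at B3LYP-D3(BJ)/def2-SVP lies within 1.1 kcal/mol of that; the ranking is kept in 80 of 91 ranked pairs; single reaction energies are shifted at least twice as much, 6.6 kcal/mol against 0.5 kcal/mol in the median; agreement between the two settings is counted; the accuracy of either level is a separate matter.

In this pair the difference changes by 0.5 kcal/mol, within the rule's 1.1 kcal/mol; and a ranking is possible at B3LYP-D3(BJ)/def2-SVP (the hydroxymethyl member lower) but not at B3LYP/def2-SVP.

How often such an estimate holds was counted on some computed cases of the class; for further cases it may hold less often.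

The reaction energies are better taken from ωB97M-V/def2-TZVP, which on the same geometries gives -42.9 kcal/mol for the methyl member and -43.7 kcal/mol for the hydroxymethyl member.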